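`CO/[CH:4]=[CH:1]/[CH:9]=[CH:5]/C.FC(F)(F)[CH:3]=[O:2]`

Two bonds have to form, C5-C3 and C4-O2. Along with them, C3-O2 drops to a single bond, C1-C4 and C5-C9 each drop to a single bond, and C9-C1 rises to a double bond. The drawn product has a six-membered ring made of C4, C1, C9, C5, C3 and O2. For the methoxy member the whole change reads `CO/[CH:4]=[CH:1]/[CH:9]=[CH:5]/C.FC(F)(F)[CH:3]=[O:2]>>CO[C@H:4]1[CH:1]=[CH:9][C@@H:5](C)[C@@H:3](C(F)(F)F)[O:2]1`.

What differs between the two reactions? The aldehyde `[O:2]=[CH:3]C(F)(F)F` stays as it is, and the diene changes in one group, the one on C4: `C/[CH:5]=[CH:9]/[CH:1]=[CH:4]/OC` carries methoxy there, `C/[CH:5]=[CH:9]/[CH:1]=[CH:4]/Cl` carries chloro. C4 is an atom that takes on a new bond, C4-O2, and the group sits directly on it. The methyl group on C5, at the other end of the diene, is the same in both.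

How high is the barrier in each member? Throughout, the level is ωB97M-V/def2-TZVP//B3LYP-D3(BJ)/def2-SVP in the gas phase and the energies are given in electronic energy, unless something else is named; a barrier is counted from the separated molecules. In the calculation, from the methoxy member to the chloro member the barrier in electronic energy above the separated molecules at ωB97M-V/def2-TZVP//B3LYP-D3(BJ)/def2-SVP in the gas phase goes up by 7.1 kcal/mol, from 10.2 kcal/mol to 17.3 kcal/mol. For a second look at the same pair, the barrier in electronic energy above the separated molecules at B3LYP-D3(BJ)/def2-SVP in the gas phase for the methoxy member, 4.5 kcal/mol, is lower than that for the chloro member, 11.6 kcal/mol.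

Now the transition states, where the reacting atoms form a ring of six atoms and the shape is endo in both members. Here charges are IAO charges and bond orders are Wiberg bond orders in the IAO basis, at B3LYP-D3(BJ)/def2-SVP. Where on the path do the two stand? The transition state is early in both members.

The changed group stands on C4. The bond to ask about next is C4-O2. How far has it come beside C5-C3? C5-C3 is further along than C4-O2 at the transition state of the methoxy member, and at the transition state of the chloro member, C4-O2 is less advanced than C5-C3. Across the pair, the two members are about the same in the share of its change in bond order that C5-C3 has made, the share of its change in bond order that C4-O2 has made, the charge on C5 and the charge on C3, all at the transition state.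

Where does each member end once the ring is closed? By the calculation, the reaction energy in electronic energy between the separate, relaxed molecules of the two sides at ωB97M-V/def2-TZVP//B3LYP-D3(BJ)/def2-SVP in the gas phase for the methoxy member, -35.2 kcal/mol, is lower than that for the chloro member, -32.9 kcal/mol.

What charge does C4 carry at the saddle point, with the group attached to it? In the computed structures, the charge on C4 at the transition state of the chloro member, -0.02 e, is more negative than that at the transition state of the methoxy member, 0.20 e. And O2, the atom at the other end of the forming bond? The charge on O2 at the transition state of the methoxy member, -0.50 e, is more negative than that at the transition state of the chloro member, -0.46 e.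

Does the charge on O2 go along with the barrier in this pair?

In this pair the lower barrier in electronic energy above the separated molecules at ωB97M-V/def2-TZVP//B3LYP-D3(BJ)/def2-SVP in the gas phase goes with the more negative charge on O2 at the transition state.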